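Come with me to the reactant end of the path, where the two partners stand as drawn. Here is the step on the board: `C[c:8]1[cH:3][cH:7]c(=O)o[cH:6]1.COB(OC)[C:1]#[CH:9]>>COB(OC)[C:1]1=[CH:9][C@H:6]2OC(=O)[C@@H:7]1[CH:3]=[C:8]2C`. As drawn, from left to right, this step is a Diels-Alder reaction of a 2-pyrone with an alkyne. Look at the left side. The molecule `C[c:8]1[cH:3][cH:7]c(=O)o[cH:6]1` is a six-membered ring with one ring oxygen and a carbonyl carbon next to that oxygen. C6 is the ring carbon bonded to the ring oxygen, C7 is the ring carbon bonded to the carbonyl carbon, and the methyl group stands on C8. The partner `[CH:9]#[C:1]B(OC)OC` has a triple bond between C1 and C9. C1 carries the boron with its two methoxy groups, and C9 carries a hydrogen.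

Now read across to the right side. C7-C1 forms and C6-C9 forms, so the two alkyne carbons bridge the ring between C7 and C6. C7-C3 drops to a single bond, C8-C6 drops to a single bond, and C3-C8 rises to a double bond. C1-C9 is drawn triple on the left and double on the right. The boron stays on C1, the methyl group stays on C8, and the ring oxygen and the carbonyl group stay in place between C6 and C7.

You need two conventions for the walk along the path. Take the energies this way: what follows is electronic energy at B3LYP-D3(BJ)/def2-SVP in the gas phase wherever nothing else is named, with each barrier counted from the complex of the two partners. And for the bonds, by bond order is meant the Wiberg bond order in the IAO basis.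

Now put your eye on the atom pairs C7 with C1 and C6 with C9. 3% into the stretch of the path in which the bonds change, the electronic energy at B3LYP-D3(BJ)/def2-SVP in the gas phase stands at 12.3 kcal/mol above the complex of the two partners; C7-C1 is 2.80 Å long (bond order 0.04), C6-C9 is 2.49 Å long (0.08).

Where does the transition state lie? The transition state comes at 35% of the stretch of the path in which the bonds change. And how far have the bond changes come there? Judged by how far the bond changes have come at the transition state, 35% on average (under 40% early, over 60% late), the transition state is early; the per cent of the stretch says where it lies on the way, which is another measure. How high is this saddle point? The calculation puts it at a 23.4 kcal/mol barrier in electronic energy above the complex of the two partners at B3LYP-D3(BJ)/def2-SVP in the gas phase. Right beside it stands a 26.3 kcal/mol barrier in electronic energy above the complex of the two partners at ωB97M-V/def2-TZVP//B3LYP-D3(BJ)/def2-SVP in the gas phase.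

What about the two new bonds: do they change together, or one after the other? Along the path C7-C1 lags behind C6-C9. Each bond has its own midpoint on the way: C6-C9 reaches half of its change at 36% of the stretch of the path in which the bonds change, while C7-C1 reaches half of its change at 59% of that stretch.

Return now to the same atom pairs, C7 with C1 and C6 with C9. 75% into the stretch of the path in which the bonds change, the electronic energy at B3LYP-D3(BJ)/def2-SVP in the gas phase stands at 4.7 kcal/mol above the complex of the two partners; C7-C1 is 2.04 Å long (bond order 0.66), C6-C9 is 1.57 Å long (0.92).

Note that the point at 75% of that stretch is not the path's end: its energy stands 29.4 kcal/mol above the minimum at the product end of the path. The step as a whole carries a -24.7 kcal/mol reaction energy in electronic energy between the minima at the two ends of the path at B3LYP-D3(BJ)/def2-SVP in the gas phase.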